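All right, structures first, nothing else yet. One partner stays the same in all four members: the ylide `C/[N+:2]([CH2-:9])=[CH:3]\[C:4](C)=O`. I read it atom by atom. C9 is a methylene end with a formal minus charge. N2 carries the formal plus charge, a methyl group and a double bond to C3. C3 has one hydrogen and is bonded to C4, the carbonyl carbon of an acetyl group. So one end of the ylide has an acetyl group on it, and the other end has hydrogens alone. That much is settled.

Now the other partner, the alkyne. In the methoxymethyl member it is `COC[C:5]#[C:6]C`. C6 carries a methyl group in every member. C5 carries the group that varies. I want the whole step in front of me, so here it is for that member: `C/[N+:2]([CH2-:9])=[CH:3]\[C:4](C)=O.COC[C:5]#[C:6]C>>COC[C:5]1=[C:6](C)[CH2:9][N:2](C)[C@@H:3]1[C:4](C)=O`. I follow the labels across the arrow. C3 meets C5, and C9 meets C6. Two bonds form, C3-C5 and C9-C6. No atom leaves. C5-C6 is drawn as a triple bond in the alkyne and as a double bond in the product, and N2-C3 as a double bond in the ylide and as a single bond in the product. The product on its own holds a five-membered ring with one nitrogen in it. I check the ring of the product once more. The varied group stands on one carbon of the ring double bond, the methyl group stands on the other, and the acetyl group stands on the saturated ring carbon C3.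

What differs, then? The other three alkynes are `CS[C:5]#[C:6]C` for the methylthio member, `CC[C:5]#[C:6]C` for the ethyl member and `CO[C:5]#[C:6]C` for the methoxy member. The varied group sits directly on C5, one of the reacting atoms. The ylide side is identical throughout. So I sort the members by the atom bonded to C5. Two have carbon there: the ethyl member and the methoxymethyl member, each with a methylene group on C5. In the ethyl member a methyl group stands at the outer end of that methylene group. In the methoxymethyl member a methoxy group stands there, so its oxygen is two bonds from C5. The other two have a non-carbon atom on C5: sulfur in the methylthio member, oxygen in the methoxy member, each carrying a methyl group. That gives me two pairs. I commit to that grouping.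

Next comes what a forecaster expected from these structures alone. The forecaster reasoned that the ylide would push electron density into the alkyne. It thought that the barrier would depend on how well the alkyne would accept that density. It also thought that C5 would have to tolerate negative charge. The methylthio group should be the best case because polarizable sulfur should lower the acceptor orbital and should stabilize anionic character on C5. The forecaster judged that the methoxymethyl group would come next as a mildly withdrawing alkyl group. Ethyl should give a barrier above that as an unactivated donor alkyl group. The forecaster thought that methoxy would be the worst case. Its oxygen lone pair should raise the acceptor orbital and should repel the incoming dipole. It should also destabilize negative charge on C5. The forecaster reasoned that the ynol ether would put its own nucleophilic end at C6, where C9 would have to attack. The forecaster concluded that the barriers would rise from methylthio through methoxymethyl and ethyl to methoxy.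

Now the energies. How high is each climb? Unless something else is named, an energy here is an electronic energy at ωB97M-V/def2-TZVP on geometries from B3LYP-D3(BJ)/def2-SVP in the gas phase and a barrier is counted from the separated molecules. The blind forecast that the barriers would rise in the order the methylthio member, the methoxymethyl member, the ethyl member and the methoxy member does not hold: in rising order of the barrier in electronic energy above the separated molecules at ωB97M-V/def2-TZVP//B3LYP-D3(BJ)/def2-SVP in the gas phase: the methoxymethyl member, 5.2 kcal/mol, and the methoxy member, 5.5 kcal/mol, and the methylthio member, 6.2 kcal/mol, about the same; the ethyl member, 7.5 kcal/mol. I note the spread of those values, a range of 2.3 kcal/mol between the lowest and the highest value of the barrier in electronic energy above the separated molecules at ωB97M-V/def2-TZVP//B3LYP-D3(BJ)/def2-SVP in the gas phase in the series. A second spread stands beside it: a range of 2.9 kcal/mol between the lowest and the highest value of the barrier in electronic energy above the separated molecules at B3LYP-D3(BJ)/def2-SVP in the gas phase in the series.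

What else changes from member to member? I take one quantity at a time. Does the reaction energy change? In rising order of the reaction energy in electronic energy between the separate, relaxed molecules of the two sides at ωB97M-V/def2-TZVP//B3LYP-D3(BJ)/def2-SVP in the gas phase: the methoxy member, -83.1 kcal/mol; the methylthio member, -76.5 kcal/mol, and the methoxymethyl member, -76.1 kcal/mol, about the same; the ethyl member, -74.2 kcal/mol.

Now the saddle point itself, and I fix my terms for it. The bond orders are of Wiberg's kind, in the IAO basis and the charges are IAO charges, at B3LYP-D3(BJ)/def2-SVP. Where on the path does the saddle point lie? The transition state is early in all four members. I look at each new bond in turn. I start with C3-C5, the bond that reaches the carbon with the varied group. In rising order of the length of C3-C5 at the transition state: the methoxy member, 2.40 Å; the methoxymethyl member, 2.52 Å, and the ethyl member, 2.53 Å, about the same; the methylthio member, 2.67 Å. Then C9-C6, the bond between the methylene end and the carbon with the methyl group. In rising order of the length of C9-C6 at the transition state: the ethyl member, 2.25 Å, and the methoxymethyl member, 2.26 Å, and the methylthio member, 2.27 Å, about the same; the methoxy member, 2.43 Å. One member gets a separate look, the methoxy member. C9-C6 and C3-C5 are about equally far along at the transition state of the methoxy member.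

The remaining quantity is charge. I go to C5, the atom that bears the varied group. In rising order of the charge on C5 at the transition state: the methylthio member, -0.26 e; the methoxymethyl member, -0.10 e; the ethyl member, -0.07 e; the methoxy member, 0.09 e. Its partner in the alkyne, C6, gets the same question. In rising order of the charge on C6 at the transition state: the methoxy member, -0.17 e; the ethyl member, -0.09 e, and the methoxymethyl member, -0.08 e, and the methylthio member, -0.07 e, about the same. Then the two ends of the ylide, C3 and C9. I take the pair with a non-carbon atom on C5. I note -0.20 e on C3 at the transition state of the methylthio member and -0.21 e on C9. Beside these stand -0.19 e on C3 at the transition state of the methoxy member and -0.22 e on C9.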